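`Br[C:5]([CH:3]=[CH2:8])=[CH2:1].C1CC1[CH:2]=[O:9]`

C1-C2 and C8-O9 are the two bonds to make, and nothing has to be cut outright. The remaining changes stay between atoms that are already joined: C1-C5 drops to a single bond, C3-C8 drops to a single bond, C2-O9 drops to a single bond, and C5-C3 rises to a double bond. The whole change is drawn as `Br[C:5]([CH:3]=[CH2:8])=[CH2:1].C1CC1[CH:2]=[O:9]>>Br[C:5]1=[CH:3][CH2:8][O:9][C@@H:2](C2CC2)[CH2:1]1`.

One partner is the diene `C=CC(=C)Br`, labelled `Br[C:5]([CH:3]=[CH2:8])=[CH2:1]`. Its four carbons run in an open chain, C1, C5, C3, C8, with C1 and C8 as the two methylene ends. Bromine stands on C5, an inner carbon of the chain. C3, the other inner carbon, carries one hydrogen. The other partner is the aldehyde `O=CC1CC1`, labelled `C1CC1[CH:2]=[O:9]`. C2 is its carbonyl carbon and O9 its oxygen, and C2 also holds one hydrogen and a cyclopropyl group. That group is a three-membered carbon ring, joined to C2 through one of its carbons, and none of its atoms carries a label.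

At the transition state the reacting atoms form a ring of six atoms, in the endo arrangement.

The product is `BrC1=CCO[C@@H](C2CC2)C1`, labelled `Br[C:5]1=[CH:3][CH2:8][O:9][C@@H:2](C2CC2)[CH2:1]1`. It is a six-membered ring with one oxygen and one carbon-carbon double bond. Going round from the oxygen, the ring reads O9, C8, C3, C5, C1, C2, and back to O9. Bromine stays on C5, now a carbon of the ring's double bond. C3 is the other carbon of that double bond and keeps its hydrogen. C8 is a ring methylene next to the oxygen, and C1 is a ring methylene between C5 and C2. The cyclopropyl group stays on C2, intact as drawn, and C2 is now a ring carbon next to the oxygen, drawn as a stereocentre with its one hydrogen.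

30 reactions that we have computed ourselves make up a card of this reaction's class: each, as drawn, a hetero-Diels-Alder reaction of a diene with a heterodienophile, each with a path that joins its two ends; all of them pair a 2-substituted open-chain diene with an aliphatic aldehyde. At ωB97M-V/def2-TZVP//B3LYP-D3(BJ)/def2-SVP in the gas phase, all energies are electronic; a barrier counts from the separated molecules. From 19.1 kcal/mol to 29.4 kcal/mol run the middle eight tenths of the card's barriers; the median of all is 27.0 kcal/mol. As an estimate for a member left out, the median of the others has a mean absolute error of 2.6 kcal/mol; for 60% of the members it lies within two kcal/mol. This reaction's own estimate, made without it, is 27.0 kcal/mol. Its calculated barrier is 27.2 kcal/mol. Against the card's middle eight tenths this barrier lies inside the span. The estimate is 0.2 kcal/mol too low; this miss is smaller than the card's mean error, 2.6 kcal/mol. At the saddle point, for C1-C2 the card's middle eight tenths run from 2.03 Å to 2.10 Å, the card's estimate is 2.06 Å, the calculated length 2.05 Å; for C8-O9 the card's middle eight tenths run from 1.95 Å to 2.04 Å, the card's estimate is 2.00 Å, the calculated length 2.00 Å. By how far its bonds have changed, this is a central transition state.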